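What can be read off the drawings before any number is asked for? The aldehyde `C=C(C)[CH:6]=[O:1]` carries its carbonyl carbon C6 next to a carbon that bears a methyl group and a terminal methylene group. The nitrile `N#[C:9][CH2:3][CH3:4]` has its cyano carbon C9 on the methylene carbon C3, and C3 is joined to the methyl carbon C4, from which H4 will go. The products are `[CH2:4]=[CH2:3]` and `C=C(C)[CH:6]([OH:1])[C:9]#N`. Two bonds form, C9-C6 and H4-O1. Two bonds break, C3-C9 and C4-H4. In the drawings C3-C4 rises to a double bond and C6-O1 drops to a single bond. The reacting atoms form a ring of six atoms at the transition state.

What would one say from the structures alone? The forecaster reasoned that a carbon-carbon single bond has to be given up and that the new bonds should repay it only in part. It reasoned that the conjugation of the carbonyl group would be lost at C6, which should add to the cost. From the usual cost of thermal group transfers of this kind the forecaster guessed its value for the barrier. The forecaster thought that the cyano group would carry negative charge as it leaves and that the oxygen would accept a proton readily. It therefore expected C4-H4 to change before C3-C9. The forecaster judged that the bonds made and the bonds given up should be of like strength, so it expected a central transition state. The forecaster pictured no charged intermediate and expected a path in one stage.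

Before any figure can be weighed, two conventions have to be known. On bonding, bond orders are Wiberg bond orders in the IAO basis. On energies, barriers are counted from the complex of the two partners; unless something else is named they are given in electronic energy, in the gas phase, at B3LYP-D3(BJ)/def2-SVP.

Where do the four bonds stand on the reactant side of the stretch? In the calculation, 23% into the stretch of the path in which the bonds change, the electronic energy at B3LYP-D3(BJ)/def2-SVP in the gas phase stands at 46.1 kcal/mol above the complex of the two partners; C9-C6 is 2.02 Å long (bond order 0.23), H4-O1 is 1.57 Å long (0.10), C3-C9 is 1.57 Å long (0.96), C4-H4 is 1.10 Å long (0.83). The next thing to know is the top of the path. There the calculation gives a 72.6 kcal/mol barrier in electronic energy above the complex of the two partners at B3LYP-D3(BJ)/def2-SVP in the gas phase. On the same geometries the second level yields an 81.0 kcal/mol barrier in electronic energy above the complex of the two partners at ωB97M-V/def2-TZVP//B3LYP-D3(BJ)/def2-SVP in the gas phase. As to the height, the blind forecast of 52.0 kcal/mol for the barrier in electronic energy above the complex of the two partners at B3LYP-D3(BJ)/def2-SVP in the gas phase came out 20.6 kcal/mol too low.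

Where along the stretch is that top? The transition state comes at 48% of the stretch of the path in which the bonds change. The blind forecast that the transition state would be central holds: judged by how far the bond changes have come, the transition state is central.

Which of the two breaking bonds moves first? For the carbon-hydrogen bond, C4-H4 reaches half of its change at 45% of the stretch of the path in which the bonds change. For the carbon-carbon bond, C3-C9 reaches half of its change at 58% of that stretch. Regarding the sequence, the blind forecast that C4-H4 would change before C3-C9 along the path has the numbers leaning for it: they put C4-H4 ahead, though not by enough on every measure for a firm call.

Does anything interrupt the way across? On the shape of the path: the forecast that the path would run in one stage holds: the path runs in one stage.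

What remains to be looked at is the product end, with the lengths of the two new bonds and the distances from ethylene to what it has released. Near that end, 97% into the stretch of the path in which the bonds change, the electronic energy at B3LYP-D3(BJ)/def2-SVP in the gas phase stands at 43.2 kcal/mol above the complex of the two partners; C9-C6 is 1.51 Å long (bond order 0.97), H4-O1 is 0.97 Å long (0.78), C3-C9 is 2.28 Å long (0.11), C4-H4 is 1.78 Å long (0.07).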